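Begin at the reactant end of the path, with nothing but the structures as drawn: `CC(C)(c1ccccc1F)[C:9]#[CH:3].C[B:1](Cl)[Cl:5]>>CC(C)(c1ccccc1F)/[C:9](=[CH:3]/[Cl:5])[B:1](C)Cl`. Take the left side atom by atom. The alkyne has C3 carrying its hydrogen and C9 carrying a carbon that holds two methyl groups and a phenyl ring, with a fluorine on the ring atom next to the point of attachment. The boron partner has B1 carrying a methyl group and two chlorines, one of which is labelled Cl5. On the right, B1 is bonded to C9, Cl5 is bonded to C3, and B1 keeps its methyl group and its other chlorine. C9 and C3 are joined by a triple bond on the left and by a double bond on the right. As drawn, from left to right, this step is a haloboration of an alkyne, boron and the halogen adding to one side over four centres. Read off the drawing, C9-B1 forms, C3-Cl5 forms and B1-Cl5 breaks. What the drawing leaves open is the sequence of these changes and the height of the climb.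

A sceptic asks for the terms of every figure. Unless something else is named, barriers are counted from the complex of the two partners and given in electronic energy, in the gas phase, at B3LYP-D3(BJ)/def2-SVP. The bond orders are of Wiberg's kind, in the IAO basis and the charges are IAO charges.

How far does C9 stand from B1, and C3 from Cl5, and what is the B1-Cl5 bond like at the opening of the stretch? The point at 2% of the stretch of the path in which the bonds change has an electronic energy at B3LYP-D3(BJ)/def2-SVP in the gas phase of 10.1 kcal/mol above the complex of the two partners, with 2.54 Å for C9-B1 (bond order 0.09), 2.90 Å for C3-Cl5 (0.01), 1.79 Å for B1-Cl5 (1.11). Keep C9-B1, C3-Cl5 and B1-Cl5 in view.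

Where does the transition state lie? The transition state is reached at 43% of the stretch of the path in which the bonds change. Judged by how far the bond changes have come, the transition state is early. How high does the transition state stand? The calculation finds a 20.8 kcal/mol barrier in electronic energy above the complex of the two partners at B3LYP-D3(BJ)/def2-SVP in the gas phase. Recomputed, the same climb comes out as a 22.5 kcal/mol barrier in electronic energy above the complex of the two partners at ωB97M-V/def2-TZVP//B3LYP-D3(BJ)/def2-SVP in the gas phase.

Measured against C9-B1, how far have C3-Cl5 and B1-Cl5 come at the transition state? At the transition state, C3-Cl5 is less advanced than C9-B1, and at the transition state, B1-Cl5 is less advanced than C9-B1. Over the whole path, do the bonds change together or one after the other? Along the path C9-B1 changes before C3-Cl5, and along the path C9-B1 changes before B1-Cl5. Along the path C3-Cl5 and B1-Cl5 change together. Where along the stretch does each bond reach its midpoint? C9-B1 is half changed at 35% of the stretch of the path in which the bonds change, C3-Cl5 is half changed at 55% of that stretch, and B1-Cl5 is half changed at 56% of that stretch. The path runs in two stages through a single transition state, with no minimum between them.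

What do C9-B1, C3-Cl5 and B1-Cl5 show at the next point worth checking? The point at 49% of the stretch of the path in which the bonds change has an electronic energy at B3LYP-D3(BJ)/def2-SVP in the gas phase of 20.0 kcal/mol above the complex of the two partners, with 1.68 Å for C9-B1 (bond order 0.71), 2.34 Å for C3-Cl5 (0.38), 2.01 Å for B1-Cl5 (0.71). The path goes on beyond the point at 49% of that stretch: the energy there is still 31.0 kcal/mol above the minimum at the product end of the path. The step has a reaction energy of -11.0 kcal/mol in electronic energy between the minima at the two ends of the path at B3LYP-D3(BJ)/def2-SVP in the gas phase.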